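The bonds to be made and broken can be read from `C[N+:8](C)([CH2:4][CH3:3])[CH-:5][c:1]1ncco1>>[CH2:3]=[CH2:4].C[N:8](C)[CH2:5][c:1]1ncco1`: H3-C5 forms, while H3-C3 and C4-N8 break. C5 carries the formal negative charge and is bonded to the positive nitrogen N8 and to the ring through C1. H3 passes from C3, the end carbon of the ethyl group on N8, to C5, and C3-C4 rises to a double bond in the same step. The step drawn here, read from left to right, is an alpha',beta elimination of a free ammonium ylide over five centres, the ylide carbon taking the beta hydrogen, giving an alkene and a tertiary amine.

How high is the saddle point of this step, and what number stands for that height? Which kind of energy is quoted, and from which minimum is the count taken? The level is ωB97M-V/def2-TZVP//B3LYP-D3(BJ)/def2-SVP in the gas phase, the energies are given in electronic energy and a barrier is counted from the reactant at its lowest located minimum, unless something else is named. For this step, the calculation arrives at a 26.2 kcal/mol barrier in electronic energy above the reactant at its lowest located minimum at ωB97M-V/def2-TZVP//B3LYP-D3(BJ)/def2-SVP in the gas phase. Zero-point energy comes next, and the step then has a 22.0 kcal/mol barrier in electronic energy with zero-point energy above the reactant at its lowest located minimum at ωB97M-V/def2-TZVP//B3LYP-D3(BJ)/def2-SVP in the gas phase. At B3LYP-D3(BJ)/def2-SVP in the gas phase, electronic energy with zero-point energy in place of electronic energy lowers the barrier, counted from the reactant at its lowest located minimum, by 4.2 kcal/mol. Enthalpy is the next kind of energy, and here the computed climb is a 22.1 kcal/mol barrier in enthalpy above the reactant at its lowest located minimum at ωB97M-V/def2-TZVP//B3LYP-D3(BJ)/def2-SVP in the gas phase. At B3LYP-D3(BJ)/def2-SVP in the gas phase, enthalpy in place of electronic energy lowers the barrier, counted from the reactant at its lowest located minimum, by 4.1 kcal/mol. Free energy comes after it, with a 21.6 kcal/mol barrier in free energy (harmonic, 1 atm) above the reactant at its lowest located minimum at ωB97M-V/def2-TZVP//B3LYP-D3(BJ)/def2-SVP in the gas phase as the computed value. At B3LYP-D3(BJ)/def2-SVP in the gas phase, free energy (harmonic, 1 atm) in place of electronic energy lowers the barrier, counted from the reactant at its lowest located minimum, by 4.6 kcal/mol.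

The treatment of low modes after Grimme places the entropy of each vibration between that of a harmonic oscillator and that of a free rotor, nearer the rotor the softer the vibration, and leaves zero-point energy and enthalpy harmonic. With this treatment, the calculation yields a 21.8 kcal/mol barrier in free energy (low modes after Grimme, 1 atm) above the reactant at its lowest located minimum at ωB97M-V/def2-TZVP//B3LYP-D3(BJ)/def2-SVP in the gas phase. Moving to the other standard state, the harmonic treatment carries a 21.6 kcal/mol barrier in free energy (harmonic, 1 M) above the reactant at its lowest located minimum at ωB97M-V/def2-TZVP//B3LYP-D3(BJ)/def2-SVP in the gas phase, and the treatment of low modes carries a 21.8 kcal/mol barrier in free energy (low modes after Grimme, 1 M) above the reactant at its lowest located minimum at ωB97M-V/def2-TZVP//B3LYP-D3(BJ)/def2-SVP in the gas phase.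

From where is the barrier counted? One molecule enters the step as drawn. The values above start from the reactant at its lowest located minimum. A second starting point is the minimum at the reactant end of the path, and from there the calculation yields a 26.2 kcal/mol barrier in electronic energy above the minimum at the reactant end of the path at ωB97M-V/def2-TZVP//B3LYP-D3(BJ)/def2-SVP in the gas phase.

What remains is where the step leads, to the alkene and the tertiary amine. The step has a reaction energy of -17.5 kcal/mol in electronic energy between the minima at the two ends of the path at ωB97M-V/def2-TZVP//B3LYP-D3(BJ)/def2-SVP in the gas phase. The same path carries a reaction energy of -16.9 kcal/mol in electronic energy between the minima at the two ends of the path at B3LYP-D3(BJ)/def2-SVP in the gas phase.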